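Start with what the forecaster could see: the structures, the bonds that change, the level and the medium. It could see no number of the calculation. Here is the step, with labels on the reacting atoms: `C[S@@:5]([CH2:6][C:2](Cl)=[CH2:3])=[N:1]C(=O)c1cccc(C#N)c1>>C[S:5][N:1](C(=O)c1cccc(C#N)c1)[CH2:3][C:2](Cl)=[CH2:6]`.

Read the left side with me. S5 carries a methyl group, the methylene C6 and a double bond to N1. C6 is joined to C2, and C2 bears the chlorine and a double bond to the terminal methylene C3. N1 carries a carbonyl group, attached to a benzene ring with a cyano group. Now read the right side. S5 keeps its methyl group and has a single bond to N1, and N1 is joined to C3. So you can name the changes from the drawing alone: C3-N1 forms and C6-S5 breaks. C2-C6 rises to a double bond, and C3-C2 drops to a single bond.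

The step drawn here, read from left to right, is a [2,3] rearrangement of an allyl sulfilimine to an N-allyl sulfenamide.

What would you make of this with only the drawing in hand? The forecaster reasoned that the acyl group would pull the nitrogen lone pair into the carbonyl and weaken its attack on C3. That should push the barrier up somewhat. The chlorine on C2 was thought to hold the barrier a little higher through its inductive pull. The forecaster argued that a weak, polarised sulfur-nitrogen ylide bond would give way to a sulfur-nitrogen single bond plus a normal carbon-nitrogen bond. The step should therefore run clearly downhill. The forecaster guessed a figure for the barrier from these arguments. It expected C3-N1 to be still long at the transition state and C6-S5 to be clearly stretched. The forecaster concluded that both bond changes would stand short of their midpoint and that the transition state would be early.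

So how high is the climb? Unless something else is named, barriers are counted from the reactant at its lowest located minimum and given in electronic energy, in the gas phase, at ωB97M-V/def2-TZVP//B3LYP-D3(BJ)/def2-SVP. The calculation gives a barrier of 26.0 kcal/mol in electronic energy above the reactant at its lowest located minimum at ωB97M-V/def2-TZVP//B3LYP-D3(BJ)/def2-SVP in the gas phase. The blind forecast of 22.0 kcal/mol for the barrier in electronic energy above the reactant at its lowest located minimum at ωB97M-V/def2-TZVP//B3LYP-D3(BJ)/def2-SVP in the gas phase turned out 4.0 kcal/mol too low. The whole step carries a -15.3 kcal/mol reaction energy in electronic energy between the reactant and the product, each at its lowest located minimum at ωB97M-V/def2-TZVP//B3LYP-D3(BJ)/def2-SVP in the gas phase.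

Now take the two drawn bonds one at a time. What about the bond to nitrogen? In the calculation you find C3-N1 measuring 1.46 Å at the product end of the path and C3-N1 measuring 2.28 Å at the transition state. The forecast of 2.15 Å for C3-N1 turned out 0.13 Å too short, which counts as a hit.

And the bond to sulfur? Here the computed path has C6-S5 measuring 1.87 Å at the reactant end of the path and C6-S5 measuring 2.47 Å at the transition state. The forecast of 2.40 Å for C6-S5 turned out 0.07 Å too short, which counts as a hit.

Lengths are one yardstick, and you need a second one. Charges are IAO charges and bond orders are Wiberg bond orders in the IAO basis, at B3LYP-D3(BJ)/def2-SVP. For the two drawn bonds you read C3-N1 with a bond order of 0.29 at the transition state and C6-S5 with a bond order of 0.36. What about the two bonds inside the chain? You read C2-C6 with a bond order of 1.41 and C3-C2 with a bond order of 1.49.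

Where do the charges stand on the two atoms that trade partners? You begin from 0.89 e on S5 at the reactant end of the path and -0.71 e on N1. Next come 0.57 e on S5 at the transition state and -0.57 e on N1.

What does the path look like as a whole? The path runs in one stage, and C6-S5 is further along than C3-N1 at the transition state. How far has each bond come? C3-N1 has covered 29% of the way to its product bond order at the transition state, and C6-S5 has covered 58% of the way to its product bond order. The guess that both bond changes would stand short of their midpoint does not hold for C6-S5. On average the two forming and breaking bonds stand at 44% of their change in bond order. The blind forecast that the transition state would be early does not hold: this is a central transition state.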